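The question is what happens in the step `C1CC1[S-:4].CC(C)[S:9][S:6]C>>CC(C)[S:9][S:4]C1CC1.C[S-:6]`: which bonds change, what the transition state looks like, and how high the barrier is.

The bond S4-S9 forms and the bond S9-S6 breaks. As drawn, from left to right, this step is a thiol-disulfide exchange, in which a thiolate attacks one sulfur of a disulfide and the other sulfur leaves as a thiolate. This calculation treats one thiolate anion and one disulfide in a continuum model of the solvent, with no explicit solvent molecule and with no thiol or added base. Of the two molecules, partner A is `[S-:4]C1CC1`, which bears S4, and partner B is `C[S:6][S:9]C(C)C`, which bears S6 and S9.

Partner A contains a three-membered carbon ring. S4 is bonded to that ring and carries the formal negative charge. In partner B, S9 bears an isopropyl group and S6 bears a methyl group. S9 is the atom at which both bond changes take place. On the right of the arrow, the formal negative charge stands on S6.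

Four matters are open. How long are the two sulfur-sulfur contacts at the transition state, and how far has each bond changed there? Which partner gives up electrons? What does it cost to bring each partner into its transition-state shape? How high is the barrier, and where does the step end?

Take the lengths. The two ends of the path have S9-S6 measuring 2.09 Å at the reactant end of the path and S4-S9 measuring 2.09 Å at the product end of the path. Between them, the optimised saddle point has 2.43 Å for S4-S9 and 2.58 Å for S9-S6 at the transition state, and it carries a single imaginary frequency of 140i cm-1.

Lengths alone leave the progress of each bond open. By bond order is meant the Wiberg bond order in the IAO basis, by charge the IAO charge, at B3LYP-D3(BJ)/ma-def2-SVP (with p functions on hydrogen). The same structure has an S4-S9 bond order of 0.56 at the transition state and an S9-S6 bond order of 0.42. S4-S9 has covered 56% of the way to its product bond order, and S9-S6 has covered 58% of the way to its product bond order. Where on the path does this structure lie? The transition state is central.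

Next comes the direction of electron flow. Partner A has given up 0.59 e of charge at the transition state, and partner B has taken up 0.59 e of charge at the transition state.

The remaining matters concern energies. For these, here the level is ωB97M-V/def2-TZVP//B3LYP-D3(BJ)/ma-def2-SVP (with p functions on hydrogen) in a conductor-like polarizable continuum model of water, energies are told in free energy (low modes after Grimme, 1 atm) and a barrier is measured from the separated molecules, save where something else is named; the geometries were optimised in that medium too. As for the cost of reaching the transition-state shapes, the electronic distortion energy of partner B at B3LYP-D3(BJ)/ma-def2-SVP (with p functions on hydrogen) in a conductor-like polarizable continuum model of water, 21.2 kcal/mol, is larger than that of partner A, 0.3 kcal/mol. Opposite that cost stands an electronic interaction energy of -18.2 kcal/mol between the two distorted partners at the transition state at B3LYP-D3(BJ)/ma-def2-SVP (with p functions on hydrogen) in a conductor-like polarizable continuum model of water.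

How high is the barrier for the step as a whole? The calculation gives a 23.4 kcal/mol barrier at ωB97M-V/def2-TZVP//B3LYP-D3(BJ)/ma-def2-SVP (with p functions on hydrogen) in a conductor-like polarizable continuum model of water, in free energy (low modes after Grimme, 1 atm), above the separated molecules.

Where does the step end? The two sides are separated by a reaction energy of 2.2 kcal/mol at ωB97M-V/def2-TZVP//B3LYP-D3(BJ)/ma-def2-SVP (with p functions on hydrogen) in a conductor-like polarizable continuum model of water, in free energy (low modes after Grimme, 1 atm), between the separate, relaxed molecules of the two sides.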